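`C[Si](C)(C)C[C:6]1=[CH:5][CH:1]=[CH:3][C@H:4]1[SiH3:8]>>C[Si](C)(C)C[C@:6]1([SiH3:8])[CH:5]=[CH:1][CH:3]=[CH:4]1`

`CO[C:6]1=[CH:5][CH:1]=[CH:3][C@@H:4]1[SiH3:8]>>CO[C@@:6]1([SiH3:8])[CH:5]=[CH:1][CH:3]=[CH:4]1`

As drawn, from left to right, either reaction is a [1,5]-sigmatropic shift of a silyl group around a cyclopentadiene ring.

Handedness aside, the single change between the two structures is the group on C6: the (trimethylsilyl)methyl member has a methylene there, carrying a trimethylsilyl unit, and the methoxy member has an oxygen, carrying a methyl. Nothing else in the drawings differs but the stereo marks; the reactants are drawn with opposite configurations at C4, which has no bearing on the barriers. Each reactant is a substituted cyclopentadiene, a five-membered carbon ring with two ring double bonds. In both members the silyl group starts on C4, which also holds a hydrogen, and C4 is the ring neighbour of C6. C6 has no hydrogen and is double-bonded to C5; C1 and C3 share the other double bond. Now the bonds: Si8-C6 forms and Si8-C4 breaks, in the same step. Around the ring, C6-C5 drops to a single bond, C1-C3 drops to a single bond, C4-C3 rises to a double bond and C5-C1 rises to a double bond. Note for later: C6 carries the changed group and is itself a reacting atom. Each product is a cyclopentadiene with Si8 and the varied group both on C6, and C4 keeps its hydrogen and now stands in a ring double bond.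

The zero of both barriers is the reactant at its lowest located minimum; both levels use one set of geometries, optimised at B3LYP-D3(BJ)/def2-SVP; the barriers are given in electronic energy, in the gas phase; two barriers that lie 1.0 kcal/mol or less apart count as too close to call.

At B3LYP-D3(BJ)/def2-SVP, the (trimethylsilyl)methyl member has a barrier of 14.9 kcal/mol and the methoxy member one of 20.9 kcal/mol; between the two lies a gap of 6.0 kcal/mol, the (trimethylsilyl)methyl member being the lower.

At B3LYP-D3(BJ)/def2-TZVP the calculation gives 15.0 kcal/mol for the (trimethylsilyl)methyl member and 20.3 kcal/mol for the methoxy member; the gap is 5.3 kcal/mol, and the lower barrier is the (trimethylsilyl)methyl member's.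

The (trimethylsilyl)methyl member's barrier moves by +0.1 kcal/mol from B3LYP-D3(BJ)/def2-SVP to B3LYP-D3(BJ)/def2-TZVP, the methoxy member's by -0.6 kcal/mol; the gap between the two, counted as the methoxy member's barrier less the (trimethylsilyl)methyl member's, changes from +6.0 kcal/mol to +5.3 kcal/mol, by 0.7 kcal/mol.

With 132 pairs of 107 reactions of this class counted, a single barrier moves by a median of 0.4 kcal/mol, the gap of a pair by a median of 0.3 kcal/mol, signs left aside; eight of ten gaps stay within 0.6 kcal/mol; among the 98 pairs with a called gap at B3LYP-D3(BJ)/def2-SVP the order is the same at B3LYP-D3(BJ)/def2-TZVP for 93, the other way round for none and too close to call for 5; the count takes in this pair too.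

As for a further pair of this class, take the gap at B3LYP-D3(BJ)/def2-SVP as the estimate of the gap at B3LYP-D3(BJ)/def2-TZVP, usually to within 0.6 kcal/mol; the barriers themselves move somewhat further: 0.4 kcal/mol in the median against 0.3 kcal/mol, less than twice as far; none of these numbers says how accurate either level is.

This pair's own move of the gap, 0.7 kcal/mol, lies beyond the 0.6 kcal/mol that covers eight cases of ten; the order of the two holds, with the (trimethylsilyl)methyl member the lower at B3LYP-D3(BJ)/def2-SVP as at B3LYP-D3(BJ)/def2-TZVP.

How often such an estimate holds was counted on some computed cases of the class; for further cases it may hold less often.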